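Student: In `C[C:7]#[N+:8][N-:3]/[CH:4]=[N:5]/C(F)F>>C[c:7]1[n:8][n:3][cH:4][n:5]1C(F)F`, which bonds have to be made and broken, and how does the barrier of this closure look from one calculation to another?

Tutor: The bond to be made is C7-N5, between the nitrile carbon and the imine nitrogen. As drawn, from left to right, this step is a ring closure of an N-imidoyl nitrile imine to a 4H-1,2,4-triazole. The reactant is an open chain. C7 carries a methyl group and is triple-bonded to N8, which bears the formal positive charge. N3 bears the formal negative charge and is singly bonded to C4. C4 carries one hydrogen and is double-bonded to N5, and N5 carries the difluoromethyl group. What gives way is one bond order at a time: C7-N8 drops to a double bond, C4-N5 drops to a single bond, and N3-C4 rises to a double bond. The new ring is five-membered and neutral: C7 now bears N5 beside its methyl group, and N5 is a ring nitrogen bearing the difluoromethyl group. Both barriers are electronic energies in the gas phase, counted from the reactant at its lowest located minimum, on geometries from B3LYP-D3(BJ)/def2-SVP. -2.6 kcal/mol: by so much this step's barrier moves from M06-2X/def2-TZVP, 7.4 kcal/mol, to ωB97M-V/def2-TZVP, 4.8 kcal/mol. Of its class 33 steps are computed alike: for them that move has a median of -2.2 kcal/mol, and eight of ten lie between -2.4 kcal/mol and -2.0 kcal/mol: this step lies under the lower end of that span. The barrier at ωB97M-V/def2-TZVP of a next step computed alike is estimated by its barrier at M06-2X/def2-TZVP with the class's median added, give or take 0.2 kcal/mol: it held in eight of ten or more of these steps. With nothing added this step's barriers at M06-2X/def2-TZVP and at ωB97M-V/def2-TZVP lie 2.6 kcal/mol apart; the class's median added gives a sum of 5.2 kcal/mol, 0.4 kcal/mol away: outside the allowance. The 33 steps counted include this step.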